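Bonds to make and break, named by label, in `C[CH:6](C)[NH:3]C#N>>C[C:6](C)=[N:3]C#N.[H][H]`. A class here gathers steps in which the same bonds change; in this step a hydrogen-hydrogen bond forms, a carbon-hydrogen bond breaks, a hydrogen-nitrogen bond breaks and a carbon-nitrogen single bond becomes a double bond; its fellow members are steps that start from one molecule, from two public data sets, recomputed here. In the steps of one class the same bonds change and the same ones share an atom; the members have at most 8 non-hydrogen atoms.

The reactant is a cyanamide carrying an isopropyl group. N3 has three neighbours as drawn: H3, the carbon of the cyano group, and C6. The cyano carbon is tied to its terminal nitrogen by a triple bond. C6 is the middle carbon of the isopropyl group and bears two methyl groups, H6 and N3. H3 is the one hydrogen on N3, and H6 is the one hydrogen on C6. The two hydrogens in play stand on neighbouring atoms, with C6-N3 between them. The step gives two products. N3-H3 breaks and C6-H6 breaks, and H3-H6 forms: that new bond is the dihydrogen molecule, the second product. C6-N3 rises to a double bond. The other product is an imine: C6 now bears its two methyl groups and the double bond to N3, and N3 bears that double bond and the cyano group. At the saddle point H3, N3, C6 and H6 make up a ring of four atoms.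

In this class one molecule passes through the saddle point; level, geometries and harmonic frequencies: B3LYP-D3(BJ)/def2-SVP, gas phase; both barriers count from the minimum at the reactant end of the path. The zero-point energy is the vibrational energy left at absolute zero; the saddle point's share less the starting point's is added to the electronic barrier. This step's barrier is 91.1 kcal/mol in electronic energy and 85.3 kcal/mol with zero-point energy: a correction of -5.8 kcal/mol. Counted over 50 of the class's steps, the correction has a median of -6.8 kcal/mol; the middle four fifths reach from -8.1 kcal/mol to -6.3 kcal/mol; the step told here lies over that range. On a further step of the class take 6.8 kcal/mol off the electronic barrier and keep a margin of 1.3 kcal/mol: that held in at least four of five counted steps. For this step the median correction gives 84.3 kcal/mol, the computed barrier 85.3 kcal/mol: a gap of 1.0 kcal/mol, inside the margin; the margin is the longer of that range's two sides from the median, so a step beyond the end nearer the median can still lie inside it.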